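`C[N:9]=[CH2:8].C=[CH:3][N:5](N)O`

As drawn, a methyl group sits on N9 of the imine `C[N:9]=[CH2:8]`, and C8, at the other end of its double bond, carries two hydrogens. In the partner `C=[CH:3][N:5](N)O`, N5 bears three groups: an amino group, a hydroxy group and a vinyl group attached through C3, which carries one hydrogen and a double bond to a methylene end. Both molecules are neutral as drawn. The whole step is drawn as `C[N:9]=[CH2:8].C=[CH:3][N:5](N)O>>C=[CH:3][N:9](C)[CH2:8][N:5](N)O`. Steps of two public data sets, computed anew, with the same pattern of forming, breaking and order-changing bonds between the same elements make up its class.

Two bonds form and one breaks. The bond that breaks is N5-C3, which joins the vinyl group to N5. The bonds that form are N9-C3, which places the vinyl group on the imine nitrogen, and C8-N5, which joins the methylene carbon of the imine to N5. C8-N9 drops to a single bond in the same step. The double bond between C3 and the methylene end of the vinyl group is drawn on both sides of the reaction, and the amino and hydroxy groups stay on N5, as the methyl group stays on N9. At the saddle point, C3, N5, C8 and N9 form a ring of four atoms. In the product `C=[CH:3][N:9](C)[CH2:8][N:5](N)O`, N9 bears the methyl group, the vinyl group and C8; C8 carries its two hydrogens between two nitrogen atoms; and N5 bears C8 in place of C3.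

Barriers from the separated molecules, in electronic energy, in the gas phase, on geometries optimised at B3LYP-D3(BJ)/def2-SVP. This step's barrier is 50.6 kcal/mol at M06-2X/def2-TZVP and 51.3 kcal/mol at ωB97M-V/def2-TZVP: it moves by +0.7 kcal/mol. The class's own record, 106 steps computed alike: a median move of -0.8 kcal/mol, eight of ten from -1.7 kcal/mol to 0.0 kcal/mol: this step lies over the upper end of that span. The barrier at M06-2X/def2-TZVP with the class's median added came within 0.9 kcal/mol of the barrier at ωB97M-V/def2-TZVP in eight of ten or more of these steps: allow for as much on a next step of the class. For this step the sum is 49.8 kcal/mol and the barrier at ωB97M-V/def2-TZVP 51.3 kcal/mol: 1.5 kcal/mol apart, outside the allowance; without the median added the miss is 0.7 kcal/mol; this step is itself among the 106 steps counted.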